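`C[N+:8](C)([O-:6])[CH2:9]/[CH:7]=[CH:4]/C1CCC1`

Two methyl groups sit on the nitrogen N8 and a cyclobutyl group sits on the alkene carbon C4 in the reaction `C[N+:8](C)([O-:6])[CH2:9]/[CH:7]=[CH:4]/C1CCC1>>C[N:8](C)[O:6][C@@H:4](C1CCC1)[CH:7]=[CH2:9]`. As drawn, from left to right, this step is a [2,3]-Meisenheimer rearrangement of an allylic amine oxide. The left-hand molecule is an allyl chain of three carbons, C9, C7 and C4, attached through C9 to the nitrogen. N8 bears a formal plus charge, and O6, bonded to it, bears a formal minus charge. The methylene carbon C9 links N8 to the alkene, and the double bond between C7 and C4 is drawn trans. The right-hand molecule is a neutral isomer, with no formal charge on N8 or O6. A new bond, C4-O6, forms, and C9-N8 breaks. C4-C7 drops to a single bond, and C7-C9 rises to a double bond. C9 is now the methylene end of a terminal alkene and has no bond to nitrogen. C4 was an alkene carbon on the left. On the right it is a stereocentre bearing four different groups, and it is drawn as one specific hand.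

Both reaction energies are taken between the reactant and the product, each at its lowest located minimum, the reactant side's energy being taken off the product side's; the class is one in which one molecule becomes another; geometries, harmonic frequencies and energies are all computed at B3LYP-D3(BJ)/def2-SVP in the gas phase. This step's reaction energy is -17.4 kcal/mol in electronic energy and -18.2 kcal/mol with zero-point energy: a correction of -0.8 kcal/mol. Every vibration keeps some energy even at absolute zero, its zero-point energy, and the correction is the change of that energy; no molecule is gained or lost here, so the correction reflects stiffer or softer vibrations, not more or fewer of them. Leaving the class aside and counting all 17,607 computed steps in which one molecule becomes another, none larger than 26 non-hydrogen atoms, the corrections have 0.0 kcal/mol as their median, and four in five of them lie from -0.9 kcal/mol to +1.9 kcal/mol; where no class is known, the rule by the count of molecules adds nothing to the electronic reaction energy; keep a margin of 1.9 kcal/mol. Narrowed to this class (91 counted steps) the median correction is -0.6 kcal/mol and four in five fall between -1.0 kcal/mol and -0.1 kcal/mol; the step told here stands inside that range. With the class known, take 0.6 kcal/mol off a further step's electronic reaction energy to get the one with zero-point energy, with a margin of 0.5 kcal/mol (how far that range reaches from its median: at least four in five of the counted steps stay within that margin); it is the correction's spread that the margin measures: how accurate the reaction energy is at this level is another matter; this class's margin exceeds half of its median correction (0.5 kcal/mol against 0.6 kcal/mol): four in five counted steps are corrected the same way, by anything from -1.0 kcal/mol to -0.1 kcal/mol, so the class's rule gives the sign rather than the amount. Worked on this step, the rule by the count of molecules keeps -17.4 kcal/mol; the calculation has -18.2 kcal/mol; the two lie 0.8 kcal/mol apart, inside the count's margin of 1.9 kcal/mol. By the class's rule the estimate is -17.4 kcal/mol less 0.6 kcal/mol, or -18.0 kcal/mol: a gap of 0.2 kcal/mol to the computed -18.2 kcal/mol, inside that rule's margin of 0.5 kcal/mol; the nearer estimate is the class's.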